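Question: which bonds change, and between which named atoms, in `CN(C)C(=O)C[C:3](C)([CH3:5])[Se@:6](C)=[O:9]>>CN(C)C(=O)C[C:3](C)=[CH2:5].C[Se:6][OH:9]`?

Answer: in the reactant `CN(C)C(=O)C[C:3](C)([CH3:5])[Se@:6](C)=[O:9]`, C3 bears Se6, two methyl groups, one of which is C5 with its hydrogen H5, and a methylene group that links C3 to the carbonyl carbon of a dimethylamide group. Se6 bears C3, a methyl group and the doubly bonded oxygen O9. The oxygen O9 stands on Se6, and H5 stands on C5, the neighbour of C3.

As drawn, from left to right, this step is a selenoxide syn elimination.

O9 takes up H5 from C5: the H5-O9 bond forms and the H5-C5 bond breaks. The C3-Se6 bond breaks in the same step, C5-C3 rises to a double bond, and Se6-O9 drops to a single bond. The alkene `[CH2:5]=[C:3](C)CC(=O)N(C)C` has C5 as a methylene end, and C3 now bears that double bond, a methyl group and the chain to the dimethylamide group. In `C[Se:6][OH:9]`, O9 bears the former H5, and Se6 now bears only its methyl group and O9.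

Harmonic frequencies, geometries and energies all come from B3LYP-D3(BJ)/def2-SVP, gas phase; both barriers are heights above the reactant at its lowest located minimum; throughout this class one molecule passes through the saddle point. No vibration is ever at rest; what all of them keep at absolute zero is the zero-point energy, and its change enters the barrier. -3.4 kcal/mol: that is the correction of this step, whose barrier is 16.9 kcal/mol in electronic energy and 13.5 kcal/mol with zero-point energy. The class is counted over 158 steps: their median correction is -3.6 kcal/mol, and four in five of them fall between -3.9 kcal/mol and -3.1 kcal/mol; the step told here lies inside that range. With only the electronic barrier of a further step in hand: take off 3.6 kcal/mol, keep 0.5 kcal/mol as margin; at least four of five counted steps lay inside. For this step the median correction gives 13.3 kcal/mol, the computed barrier 13.5 kcal/mol: a gap of 0.2 kcal/mol, inside the margin. On the same geometries the more reliable ωB97M-V/def2-TZVP gives this step an electronic barrier of 25.4 kcal/mol.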